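Question: what is the barrier of this step, and which numbers can stand under that name? The step as drawn is `CN(C)C(=O)[CH:8]=[N+:3]=[N-:1].c1cc([C:2]#[CH:6])ccn1>>CN(C)C(=O)[C@H:8]1[N:3]=[N:1][C:2](c2ccncc2)=[CH:6]1`. C8 carries a hydrogen and the dimethylamide group, joined through its carbonyl carbon, and it is doubly bonded to N3, which bears the terminal N1. In the alkyne, C2 carries the pyridine ring and C6 carries a hydrogen. C8-C6 and N1-C2 form, C8-N3 drops to a single bond, C2-C6 drops from a triple to a double bond, and a ring of five atoms closes. The step drawn here, read from left to right, is a 1,3-dipolar cycloaddition of a diazo compound to an alkyne. How high is the saddle point of this step, how does that height change with the kind of energy, and from where is it counted?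

What follows is electronic energy at ωB97M-V/def2-TZVP on geometries from B3LYP-D3(BJ)/def2-SVP in the gas phase, with each barrier counted from the separated molecules, wherever nothing else is named. The answer begins with a 19.5 kcal/mol barrier at ωB97M-V/def2-TZVP//B3LYP-D3(BJ)/def2-SVP in the gas phase, in electronic energy, above the separated molecules. Zero-point energy enters next, with a 20.4 kcal/mol barrier at ωB97M-V/def2-TZVP//B3LYP-D3(BJ)/def2-SVP in the gas phase, in electronic energy with zero-point energy, above the separated molecules. Enthalpy brings a 20.0 kcal/mol barrier at ωB97M-V/def2-TZVP//B3LYP-D3(BJ)/def2-SVP in the gas phase, in enthalpy, above the separated molecules. Free energy comes with a 31.8 kcal/mol barrier at ωB97M-V/def2-TZVP//B3LYP-D3(BJ)/def2-SVP in the gas phase, in free energy (harmonic, 1 atm), above the separated molecules. The treatment of low modes after Grimme gives each vibration an entropy between that of a harmonic oscillator and that of a free rotor, closer to the rotor the softer the vibration, while zero-point energy and enthalpy stay harmonic. That treatment yields a 33.6 kcal/mol barrier at ωB97M-V/def2-TZVP//B3LYP-D3(BJ)/def2-SVP in the gas phase, in free energy (low modes after Grimme, 1 atm), above the separated molecules. The standard state is the remaining choice. With the harmonic treatment, the calculation has a 29.9 kcal/mol barrier at ωB97M-V/def2-TZVP//B3LYP-D3(BJ)/def2-SVP in the gas phase, in free energy (harmonic, 1 M), above the separated molecules. The treatment of low modes then has a 31.7 kcal/mol barrier at ωB97M-V/def2-TZVP//B3LYP-D3(BJ)/def2-SVP in the gas phase, in free energy (low modes after Grimme, 1 M), above the separated molecules.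

Each of these barriers stands on the separated molecules. The two partners also form a complex, and that minimum at the reactant end of the path is a second place to start. Counted from there, the step has a 22.9 kcal/mol barrier at ωB97M-V/def2-TZVP//B3LYP-D3(BJ)/def2-SVP in the gas phase, in electronic energy, above the complex of the two partners. Free energy on the same zero comes to a 23.9 kcal/mol barrier at ωB97M-V/def2-TZVP//B3LYP-D3(BJ)/def2-SVP in the gas phase, in free energy (harmonic, 1 M), above the complex of the two partners. How far apart do the two zeros lie? Counted from the complex of the two partners the barrier in electronic energy at B3LYP-D3(BJ)/def2-SVP in the gas phase is 6.5 kcal/mol higher than counted from the separated molecules. The depth of the complex is no sharp number here: in a double-zeta basis close partners borrow each other's basis functions, and that lowers both the complex and the transition state by a few kcal/mol against the separated molecules.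

The step has a reaction energy of -42.4 kcal/mol at B3LYP-D3(BJ)/def2-SVP in the gas phase, in electronic energy, between the minima at the two ends of the path. The same path has a reaction energy of -46.4 kcal/mol at ωB97M-V/def2-TZVP//B3LYP-D3(BJ)/def2-SVP in the gas phase, in electronic energy, between the minima at the two ends of the path.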